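How high is the barrier in this step? I turn to the drawing. `[Pd+:4](<-[P:6](C(C)(C)C)(c1ccccc1-c1ccccc1)C(C)(C)C)(<-[OH:5][B-:2]1(OCCO1)[c:1]1ccc(cc1)F)[c:3]1sc(nn1)-c1cc(ccc1OC)OC>>[Pd:4](<-[P:6](c1ccccc1-c1ccccc1)(C(C)(C)C)C(C)(C)C)(<-[OH:5][B:2]1OCCO1)([c:1]1ccc(cc1)F)[c:3]1sc(-c2cc(OC)ccc2OC)nn1` What happens here is the transmetalation of an aryl boronate to palladium. Pd4 carries P6, O5 and C3 of a thiadiazole ring, and that ring also bears a dimethoxyphenyl group. Behind both geometries and energies stands OrbMol v2 (a neural network potential). P6 belongs to biphenylyl di-tert-butylphosphine. B2 carries O5, C1 of a fluorophenyl ring and the oxygens of an ethylene glycol ring. C1 already touches Pd4 at the start, though the drawing shows no bond between the two. C1 leaves B2 for Pd4. Only this step of the coupling was computed, starting from the bound boronate.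

The forecaster saw a zwitterion-like start, with cationic palladium holding the phosphine and the electron-poor thiadiazolyl ring, and judged that the aryl already leaning onto Pd4 had paid for much of the pre-organisation. It pictured a slide of the aryl from boron to palladium through a ring of Pd4, O5, B2 and C1. An electron-rich boronate and an electrophilic palladium both argued for a low barrier, though the aryl still had to rotate and the ring strain had to be tolerated. It took the end to lie downhill, as charge separation collapsed into a neutral diaryl palladium, with that gain tempered by an aryl opposite the strongly donating phosphine, by crowding from the tert-butyl groups and by a boron ester held weakly through O5. It placed the top of the barrier early to central, with the forming bond still stretched beyond its final length and the breaking bond only partly stretched.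

Now I read the energies. Barriers count from the starting minimum, in gas-phase electronic energy, where nothing else is named. I find a climb of 9.6 kcal/mol in electronic energy to the saddle point. The path was traced from a single initial conformer. I also get a free energy barrier of 8.7 kcal/mol at 298 K (low modes treated after Grimme). For the barrier in electronic energy the guess came to 9.0 kcal/mol, 0.6 kcal/mol too low. The potential was fitted to ωB97M-V with def2-TZVPD. Counted from the start, the final form is 4.2 kcal/mol lower in electronic energy. The guess for the end minus the start in electronic energy, -10.0 kcal/mol, came out 5.8 kcal/mol too low. In free energy at 298 K the end lies at -5.5 kcal/mol against the start. The ledger holds a barrier of 13.8 kcal/mol in electronic energy for the way back.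

I turn to the bonds. Around Pd4, C1 faces P6 and O5 faces C3 at the top of the barrier. The angle C3-Pd4-O5 reads 169° at the top of the barrier, against 173° in the starting form and 171° in the final form. Pd4-C3 stays at 1.96 Å throughout, and Pd4-O5 is 2.10 Å in the starting form and 2.15 Å at the top of the barrier. Pd4-P6 is 2.28 Å in the starting form, 2.35 Å at the top of the barrier and 2.42 Å in the final form. Pd4-C1 is 2.14 Å at the top of the barrier, against 2.32 Å in the starting form and 2.03 Å in the final form. For the forming bond at the saddle point the guess was 2.25 Å, 0.11 Å too long. The sum of the three oxygen-boron-oxygen angles at B2 is 324° in the starting form, 341° at the top of the barrier and 360° in the final form. C1-B2 goes from 1.64 Å in the starting form to 1.99 Å at the top of the barrier. On the breaking bond at the transition state the forecaster gave 1.85 Å, which is 0.14 Å too short.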